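A: The forecaster thought of two reacting units held in one chain. This is the step as drawn: `OC/[CH:8]=[CH:1]/[CH:2]=[CH:7]/CCC[CH:3]=[CH2:5]>>OC[C@@H:8]1[CH2:5][C@@H:3]2CCC[C@@H:7]2[CH:2]=[CH:1]1`.

B: Read it off the drawing for me. Which atoms do what?

A: C8, C1, C2 and C7 make up the diene, and C3 and C5 make up the terminal alkene. Three methylene carbons join C7 to C3, and C8 carries the hydroxymethyl group. C7-C3 forms and C8-C5 forms. C2-C1 rises to a double bond, while C7-C2, C1-C8 and C3-C5 each drop to a single bond.

B: And the rings?

A: The product is drawn with a five-membered ring fused to a six-membered ring, and the six-membered ring keeps one double bond.

B: What is the step called?

A: As drawn, from left to right, this step is an intramolecular Diels-Alder reaction.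

B: What barrier did the forecaster reason toward?

A: The forecaster judged that neither partner was activated. It thought the alkene bare and the hydroxymethyl group too weak to donate or withdraw much. It reasoned that the tether would help by keeping the two partners close. It argued that the flexible tether would also cost free energy through the rotational freedom lost on the way to the compact cyclic transition state. The forecaster expected a barrier set by the balance of those two effects.

B: Did the tether make the two new bonds unequal in its view?

A: The forecaster reasoned that it would. It thought the tether should pull C3 toward C7 before C5 could reach C8. It argued that the hydroxymethyl group on C8 would slightly disfavour C8-C5 at that terminus. The forecaster concluded that C7-C3 should be the shorter forming bond and that C8-C5 should be the longer.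

B: And the look of the transition state?

A: The forecaster pictured both distances beyond single-bond length and the diene flattened only partway. It concluded that the transition state would be central.

B: Then to the calculation. How high is the barrier?

A: For the calculation, what follows is free energy (harmonic, 1 M) at ωB97M-V/def2-TZVP on geometries from B3LYP-D3(BJ)/def2-SVP in the gas phase, with each barrier counted from the minimum at the reactant end of the path, wherever nothing else is named. With the saddle point and the minima on both sides kept as optimised at B3LYP-D3(BJ)/def2-SVP, the barrier in free energy (harmonic, 1 M) above the minimum at the reactant end of the path in the gas phase comes to 22.5 kcal/mol at B3LYP-D3(BJ)/def2-SVP, 27.1 kcal/mol at B3LYP/6-31G(d), 26.0 kcal/mol at M06-2X/6-311+G(d,p), 27.0 kcal/mol at M06-2X/def2-TZVP and 27.6 kcal/mol at ωB97M-V/def2-TZVP. The blind forecast of 28.0 kcal/mol for the barrier in free energy (harmonic, 1 M) above the minimum at the reactant end of the path at ωB97M-V/def2-TZVP//B3LYP-D3(BJ)/def2-SVP in the gas phase proved 0.4 kcal/mol too high, which counts as a hit.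

B: How do the two ends of the path compare?

A: Between them the calculation has a -32.9 kcal/mol reaction energy between the minima at the two ends of the path, in free energy (harmonic, 1 M) at ωB97M-V/def2-TZVP//B3LYP-D3(BJ)/def2-SVP in the gas phase.

B: And what lies between those ends?

A: The path has a single stage.

B: Then the lengths at the saddle point, starting with C7-C3.

A: The optimised structure has C7-C3 at 2.29 Å at the transition state. The forecast of 2.18 Å for C7-C3 proved 0.11 Å too short, which counts as a hit.

B: And C8-C5?

A: The same saddle point shows C8-C5 at 2.20 Å. The forecast of 2.35 Å for C8-C5 proved 0.15 Å too long, which counts as a hit.

B: Set the two side by side, and give me the product.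

A: C8-C5 at the transition state, 2.20 Å, is shorter than C7-C3, 2.29 Å. The forecast that C7-C3 would be the shorter forming bond does not hold. The path ends with C7-C3 at 1.55 Å at the product end of the path and C8-C5 at 1.53 Å.

B: What do the bond orders add?

A: Here by bond order is meant the Wiberg bond order in the IAO basis, by charge the IAO charge, at B3LYP-D3(BJ)/def2-SVP. The bond order of C8-C5 at the transition state, 0.39, is larger than that of C7-C3, 0.33. Within the diene the saddle point has a bond order of 1.40 for C2-C1 at the transition state, a bond order of 1.48 for C7-C2 and a bond order of 1.44 for C1-C8. The alkene shows a bond order of 1.51 for C3-C5.

B: What about the charges at C8 and C5?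

A: The calculation sets a charge of -0.15 e on C8 at the reactant end of the path beside a charge of -0.12 e on C8 at the transition state. Next to these stand a charge of -0.29 e on C5 at the reactant end of the path and a charge of -0.28 e on C5 at the transition state.

B: How far have the forming bonds come, then?

A: C7-C3 has made 34% of its change in bond order, and C8-C5 has made 39% of its change in bond order. The two forming bonds have made 36% of their change in bond order on average, with a synchronicity of 0.93 at the transition state. The blind forecast that the transition state would be central does not hold: this is an early transition state.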